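Here is the step on the board: `CC(C)(C)[CH2:8][CH2:1][O:6][C:5](C(F)(F)F)=[O:9]>>CC(C)(C)[CH:8]=[CH2:1].FC(F)(F)[C:5](=[O:6])[OH:9]`. C8 carries a tert-butyl group and two hydrogens, one of them named H8, and it is joined to C1. C1 is a methylene carbon bound to O6. O6 is bound to C5, and C5 carries O9 by a double bond and a trifluoromethyl group by a single one.

The step drawn here, read from left to right, is an ester pyrolysis (syn elimination of an acid from a carboxylic or carbonic ester).

Reading the two sides against each other, we find that H8-O9 forms, H8-C8 breaks and C1-O6 breaks. In the drawing C8-C1 rises to a double bond, O6-C5 rises to a double bond and C5-O9 drops to a single bond. At the transition state H8, C8, C1, O6, C5 and O9 form a ring of six atoms.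

What should all this cost us? One would expect no conjugation to help the new double bond, and that should keep the barrier toward the higher side. The forecaster reasoned that the trifluoromethyl group would make the carboxylate a much better leaving group, and that this effect would outweigh the weaker basicity of O9. The barrier should then come out under that of a plain ester. The forecaster argued that a leaving group this well stabilized would let C1-O6 change earlier than H8-O9. The forecaster pictured a transition state placed centrally, with the six-membered ring already organized. The forecaster concluded that a single transition state with no intermediate would make the path one stage.

Now we walk the path. The level is B3LYP-D3(BJ)/def2-SVP in the gas phase and the energies are given in electronic energy, unless something else is named; a barrier is counted from the minimum at the reactant end of the path. Bond orders are Wiberg bond orders in the IAO basis.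

Taking C1-O6, H8-C8 and H8-O9 along the path, at 3% of the stretch of the path in which the bonds change the electronic energy at B3LYP-D3(BJ)/def2-SVP in the gas phase is 21.3 kcal/mol above the minimum at the reactant end of the path, with H8-O9 at 1.91 Å (bond order 0.03), H8-C8 at 1.09 Å (0.90), C1-O6 at 1.61 Å (0.81). Staying with C1-O6 and its two partners H8-C8 and H8-O9, at 51% of that stretch the energy is 42.5 kcal/mol, with H8-O9 at 1.57 Å (bond order 0.14), H8-C8 at 1.13 Å (0.71), C1-O6 at 2.00 Å (0.51).

At 51% of that stretch the path is not yet at its end: the energy there lies 31.9 kcal/mol above the minimum at the product end of the path. The step carries a 10.6 kcal/mol reaction energy in electronic energy between the minima at the two ends of the path at B3LYP-D3(BJ)/def2-SVP in the gas phase.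

Where does the transition state lie? The transition state comes at 66% of the stretch of the path in which the bonds change.

How high is the climb? The calculation gives a barrier in electronic energy above the minimum at the reactant end of the path at ωB97M-V/def2-TZVP//B3LYP-D3(BJ)/def2-SVP in the gas phase that comes to 49.5 kcal/mol. Next to it stands a barrier in electronic energy above the minimum at the reactant end of the path at B3LYP-D3(BJ)/def2-SVP in the gas phase that comes to 45.5 kcal/mol. The blind forecast of 41.0 kcal/mol for the barrier in electronic energy above the minimum at the reactant end of the path at B3LYP-D3(BJ)/def2-SVP in the gas phase lies 4.5 kcal/mol under the calculated value.

Do the bonds change together or one after the other? The blind forecast that C1-O6 would change before H8-O9 along the path has the numbers leaning for it: they put C1-O6 ahead, though not by enough on every measure for a firm call. Bond by bond, C1-O6 is half changed at 56% of the stretch of the path in which the bonds change, H8-C8 is half changed at 66% of that stretch, and H8-O9 is half changed at 69% of that stretch.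

On the place of the saddle point, the blind forecast that the transition state would be central holds: the three forming and breaking bonds have made 52% of their change in bond order at the transition state, on average: by that measure (under 40% early, over 60% late) it is central; where it lies on the way, in per cent of the stretch, is another measure.

The blind forecast that the path would run in one stage holds: the path runs in one stage.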